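Let us look at what sits on the reacting atoms in `O=C1CC[N+:7](=[CH2:6])[N-:4]1.CN(C)C(=O)[CH:1]=[CH2:3]>>CN(C)C(=O)[C@H:1]1[N:4]2C(=O)CC[N:7]2[CH2:6][CH2:3]1` and in `O=C1CC[N+:7](=[CH2:6])[N-:4]1.CC(=O)N(C)[CH:1]=[CH2:3]>>CC(=O)N(C)[C@H:1]1[N:4]2C(=O)CC[N:7]2[CH2:6][CH2:3]1`. The dipole `[CH2:6]=[N+:7]1CCC(=O)[N-:4]1` is common to both reactions. Its C6 is a methylene end double-bonded to N7, which carries the formal positive charge, and N4 carries the formal negative charge beside the ring carbonyl. Each alkene has a bare methylene end, C3, and a substituted carbon, C1. In `[CH2:3]=[CH:1]C(=O)N(C)C` the group on C1 is dimethylcarbamoyl, attached through its carbonyl carbon. In `[CH2:3]=[CH:1]N(C)C(C)=O` it is acetyl(methyl)amino, attached through its nitrogen. We call the two reactions by these groups, the dimethylcarbamoyl member and the acetyl(methyl)amino member. The change therefore sits directly on an atom that takes on a new bond: C6-C3 and N4-C1 form in both reactions.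

What would one expect from these drawings? The forecaster reasoned that the carbonyl group of the dimethylcarbamoyl alkene would lower its empty orbital and make the dipole the electron-rich partner. The forecaster thought that the acetyl group would tie up the nitrogen lone pair of the other alkene and leave it only moderately electron-rich. The forecaster expected this dipole to do its best with an electron-poor alkene, and it concluded that the dimethylcarbamoyl member would have the lower barrier. It also estimated the gap that would separate the two.

What follows is electronic energy at ωB97M-V/def2-TZVP on geometries from B3LYP-D3(BJ)/def2-SVP in the gas phase, with each barrier counted from the separated molecules, wherever nothing else is named. On the ordering of the two members, the blind forecast that the dimethylcarbamoyl member would have the lower barrier holds: the barrier in electronic energy above the separated molecules at ωB97M-V/def2-TZVP//B3LYP-D3(BJ)/def2-SVP in the gas phase for the dimethylcarbamoyl member, 1.8 kcal/mol, is lower than that for the acetyl(methyl)amino member, 7.0 kcal/mol. The blind forecast of 2.0 kcal/mol for the gap by which the dimethylcarbamoyl member would lie below the other, both barriers taken in electronic energy above the separated molecules at ωB97M-V/def2-TZVP//B3LYP-D3(BJ)/def2-SVP in the gas phase, came out 3.2 kcal/mol too small. Stated from one member to the other, the barrier in electronic energy above the separated molecules at ωB97M-V/def2-TZVP//B3LYP-D3(BJ)/def2-SVP in the gas phase of the acetyl(methyl)amino member lies 5.2 kcal/mol above that of the dimethylcarbamoyl member.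

We now go to the two transition states, where charges are IAO charges and bond orders are Wiberg bond orders in the IAO basis, at B3LYP-D3(BJ)/def2-SVP. The transition state is early in both members. Our next question concerns the two forming bonds. At the transition state of the dimethylcarbamoyl member, C6-C3 is further along than N4-C1, and at the transition state of the acetyl(methyl)amino member, N4-C1 is less advanced than C6-C3. How evenly do they change? The synchronicity at the transition state of the acetyl(methyl)amino member, 0.56, is smaller than that at the transition state of the dimethylcarbamoyl member, 0.68. For the overall progress and the methylene end of the dipole, the two members are about the same in the mean share of their change in bond order that the two forming bonds have made and the charge on C6, all at the transition state.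

We spend our remaining attention on the atoms that differ. Starting with the carbon that bears the changed group, the charge on C1 at the transition state of the dimethylcarbamoyl member, -0.15 e, is more negative than that at the transition state of the acetyl(methyl)amino member, 0.01 e. At its partner in the alkene, the charge on C3 at the transition state of the acetyl(methyl)amino member, -0.35 e, is more negative than that at the transition state of the dimethylcarbamoyl member, -0.28 e. Where does each step end? The reaction energy in electronic energy between the separate, relaxed molecules of the two sides at ωB97M-V/def2-TZVP//B3LYP-D3(BJ)/def2-SVP in the gas phase for the dimethylcarbamoyl member, -47.8 kcal/mol, is lower than that for the acetyl(methyl)amino member, -43.8 kcal/mol.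

Then comes N4, the dipole atom that bonds to C1, where the charge on N4 at the transition state of the dimethylcarbamoyl member, -0.30 e, is more positive than that at the transition state of the acetyl(methyl)amino member, -0.36 e. And how does that charge go with the barrier in this pair?

In this pair the lower barrier in electronic energy above the separated molecules at ωB97M-V/def2-TZVP//B3LYP-D3(BJ)/def2-SVP in the gas phase goes with the less negative charge on N4 at the transition state.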